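The forecaster could see the structures on both sides of the arrow and the bonds that change. It could see no number of the calculation: no energy, no length, no charge. The step as drawn is `c1c(-c2nc3c(n2C)c(NCc2ccc(cc2)OC)nc[n:9]3)ccc(c1)Cl.[CH3:1][Cl:2]>>c1(OC)ccc(cc1)CNc1c2c([n+:9]([CH3:1])cn1)nc(n2C)-c1ccc(Cl)cc1.[Cl-:2]`. The drawing shows a substitution of halide by the ring nitrogen of a pyridine-type ring.

On the left stand two neutral molecules, the substrate and chloromethane. On the right N9 bears the methyl group and a positive charge, and chloride stands alone as an anion. N9-C1 forms and C1-Cl2 breaks.

How high should the barrier be? The forecaster pictured N9 attacking C1 from the back. It reasoned that two neutral molecules becoming an ion pair should push the barrier up. It judged that chloride should be a mediocre leaving group. The forecaster argued that the benzylamino group and the fused imidazole ring should make N9 a better donor than plain pyridine. It thought that the large and polarisable substrate should ease the charge separation. The forecaster concluded that the barrier should lie somewhat below that of small amines.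

How far should the two bonds have changed at the saddle point? The forecaster expected a late transition state. It reasoned that C1-Cl2 should therefore be considerably stretched from its normal length. It thought that N9-C1 should be fairly short there, though longer than the final bond.

Now the calculation, and first the height of the barrier. The energies and geometries were produced by OrbMol v2, which is a neural network potential. Barriers count from the separated molecules, as gas-phase electronic energy, if nothing else is said. The calculation gives this step a barrier of 29.4 kcal/mol. The blind guess of 25.0 kcal/mol for the barrier lay 4.4 kcal/mol too low. A single starting conformer underlies the barrier.

How do N9, C1 and Cl2 line up at the transition state? The optimised structure shows an angle N9-C1-Cl2 of 178° at the saddle point.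

How is the bonding shared out between the two changing bonds there? The charges and the Wiberg bond orders come from GFN2-xTB. The two bonds carry a bond order of 0.46 for N9-C1 at the saddle and a bond order of 0.44 for C1-Cl2.

Which way has charge moved between the two molecules? The substrate has given up charge at the transition state, and the chloromethane has taken up charge at the transition state.

What do the bond lengths say? Take the bond that breaks. Chloromethane has C1-Cl2 measuring 1.79 Å at the start of the path. Next comes C1-Cl2 measuring 2.39 Å at the saddle. The guess of 2.42 Å for C1-Cl2 was 0.03 Å too long.

The bond that forms is the remaining question. The new bond comes with N9-C1 measuring 1.47 Å at the product end. Beside that stands N9-C1 measuring 1.87 Å at the saddle. The forecast of 1.92 Å for N9-C1 lay 0.05 Å too long. The potential approximates ωB97M-V in def2-TZVPD.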